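`CC(C)[C@@H:9]([CH2:2][CH:4]=[CH2:7])[CH:3]=[CH2:8]>>CC(C)/[CH:9]=[CH:3]/[CH2:8][CH2:7][CH:4]=[CH2:2]`

`CC[C@@H:9]([CH2:2][CH:4]=[CH2:7])[CH:3]=[CH2:8]>>CC/[CH:9]=[CH:3]/[CH2:8][CH2:7][CH:4]=[CH2:2]`

The two reactions shown share their class: either one, taken from left to right as drawn, is a Cope rearrangement.

The single change between the two structures is the group on C9: the isopropyl member carries an isopropyl group there, the ethyl member an ethyl group. On the left-hand side of each reaction stands an open-chain hydrocarbon with two terminal double bonds, C7-C4 and C3-C8, and C9 joined to both C2 and C3. On the right-hand side stands an open-chain hydrocarbon with one terminal double bond, C4-C2, and one internal trans double bond, C9-C3. In both reactions a new single bond C7-C8 forms and C2-C9 breaks. C7-C4 drops to a single bond, and so does C3-C8. C4-C2 rises to a double bond, and so does C9-C3. The changed group sits directly on C9, an atom whose bonds change, on each side: on the left C9 is an end of C2-C9, and on the right an end of C9-C3.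

Reaction energies are ranked with their signs, the more negative being the lower, and not ranked at 1.0 kcal/mol or less apart; the four numbers rest on the structures optimised at B3LYP-D3(BJ)/def2-SVP, on which the harmonic frequencies are computed at the same level; for both members the reaction energy is taken between the reactant and the product, each at its lowest located minimum, right-hand side less left-hand side; the level B3LYP-D3(BJ)/def2-SVP and the gas phase are common to the four reaction energies; the conditions behind a free energy are an ideal gas at 1 atm for each molecule, and 298.15 K.

In electronic energy the reaction energy of the isopropyl member is -2.6 kcal/mol and that of the ethyl member -2.4 kcal/mol, 0.2 kcal/mol from each other: no lower member is named.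

Taken in free energy, the reaction energy is -3.7 kcal/mol in the isopropyl member's case and -2.5 kcal/mol in the ethyl member's; the two differ by 1.2 kcal/mol, with the isopropyl member the lower.

Subtracting the isopropyl member's reaction energy from the ethyl member's gives the energy of a formal exchange: the ethyl member's reaction forwards, the isopropyl member's backwards.

Between electronic energy and free energy the shifts in reaction energy are -1.1 kcal/mol for the isopropyl member, -0.1 kcal/mol for the ethyl member; that takes the difference from +0.2 kcal/mol to +1.2 kcal/mol: a change of 1.0 kcal/mol.

For 218 pairs from 172 reactions of the class, by size, reaction energies shift by 0.6 kcal/mol in the median and differences change by 0.7 kcal/mol; eight in ten differences change by no more than 1.1 kcal/mol; a lower member is named in electronic energy in 157 pairs; in free energy that member stays lower in 135, gives way in none, and the call is too close in 22; this pair was itself counted.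

Looking ahead to the next pair of this class, take the difference as it stands in electronic energy and use that value in free energy: eight pairs out of ten stay within 1.1 kcal/mol; in 135 of the 157 ranked pairs the lower member stays the same; for a single reaction energy the median shift, 0.6 kcal/mol, is not above the 0.7 kcal/mol by which a difference changes; the 1.1 kcal/mol reflects how the differences scatter, not how accurate the harmonic treatment is.

Held against that rule, this pair's difference changes by 1.0 kcal/mol, within the rule's 1.1 kcal/mol; in electronic energy no lower member can be named, while in free energy the isopropyl member lies lower.

How often such an estimate holds was counted on some computed cases of the class; for further cases it may hold less often.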